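`Fc1ccc([C:7]#[N+:5][O-:9])cc1.Cl[CH:2]=[CH2:4]`

Start with what sits on the dipole carbon C7: a 4-fluorophenyl ring in `[O-][N+]#Cc1ccc(F)cc1` and a cyclopropyl ring in `[O-][N+]#CC1CC1`. Both react with the same alkene, `[CH2:4]=[CH:2]Cl`, which carries chlorine on C2 and ends in a plain methylene group at C4. As drawn, the two reactions are `Fc1ccc([C:7]#[N+:5][O-:9])cc1.Cl[CH:2]=[CH2:4]>>Fc1ccc([C:7]2=[N:5][O:9][CH2:4][C@@H:2]2Cl)cc1` and `C1CC1[C:7]#[N+:5][O-:9].Cl[CH:2]=[CH2:4]>>Cl[C@@H:2]1[C:7](C2CC2)=[N:5][O:9][CH2:4]1`. Two bonds form, C7-C2 and O9-C4, and a five-membered ring closes. The varied group stands on an atom that gains a bond.

The forecaster reasoned that the 4-fluorophenyl ring would conjugate with the triple bond of the dipole and settle it in its straight form. The forecaster expected bending at C7 and N5 to give part of that back. It reasoned that the broader ring would also make the approach of C2 a little harder. It pictured the cyclopropyl group as compact and weakly conjugating, and it thought that dipole would bend for less. Electron density from the bent bonds of that ring should reach C7 and improve the orbital match with the alkene. The forecaster concluded that the cyclopropyl member would have the lower barrier, and it guessed a size for the gap.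

The setting, unless another is named: electronic energy, ωB97M-V/def2-TZVP//B3LYP-D3(BJ)/def2-SVP, the gas phase, with a barrier measured from the separated molecules. The blind forecast that the cyclopropyl member would have the lower barrier holds: the barrier in electronic energy above the separated molecules at ωB97M-V/def2-TZVP//B3LYP-D3(BJ)/def2-SVP in the gas phase for the cyclopropyl member, 14.3 kcal/mol, is lower than that for the 4-fluorophenyl member, 15.5 kcal/mol. On the size of the gap, the blind forecast of 1.5 kcal/mol for the gap by which the cyclopropyl member would lie below the other, both barriers taken in electronic energy above the separated molecules at ωB97M-V/def2-TZVP//B3LYP-D3(BJ)/def2-SVP in the gas phase, came out 0.3 kcal/mol too large, which counts as a hit. Read from one member to the other, the barrier in electronic energy above the separated molecules at ωB97M-V/def2-TZVP//B3LYP-D3(BJ)/def2-SVP in the gas phase of the cyclopropyl member lies 1.2 kcal/mol below that of the 4-fluorophenyl member.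

Now the two transition states. The charges are IAO charges and the bond orders are of Wiberg's kind, in the IAO basis, at B3LYP-D3(BJ)/def2-SVP. The transition state is early in both members. Around the new bonds C7-C2 and O9-C4, the two members are about the same in the mean share of their change in bond order that the two forming bonds have made, the charge on C7, the charge on C2, the charge on C4 and the synchronicity, all at the transition state. The atom left to look at is O9, the dipole oxygen that closes onto C4. The charge on O9 at the transition state of the 4-fluorophenyl member, -0.29 e, is more positive than that at the transition state of the cyclopropyl member, -0.32 e.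

Then the finished rings. The reaction energy in electronic energy between the separate, relaxed molecules of the two sides at ωB97M-V/def2-TZVP//B3LYP-D3(BJ)/def2-SVP in the gas phase for the 4-fluorophenyl member, -48.8 kcal/mol, and that for the cyclopropyl member, -48.4 kcal/mol, are about the same.

A second pair of barriers remains to be set beside the first. The barrier in electronic energy above the separated molecules at B3LYP-D3(BJ)/def2-SVP in the gas phase for the 4-fluorophenyl member, 10.3 kcal/mol, and that for the cyclopropyl member, 10.0 kcal/mol, are about the same.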